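What exactly is drawn, before anything is computed? The diazo partner `CC[C:8](C)=[N+:3]=[N-:4]` carries an ethyl group and a methyl group on its carbon C8. Next to C8 stands N3, and the chain ends at N4, which bears no group at all. The alkyne `CC(C)[C:6]#[C:1]C` has a methyl group on C1 and an isopropyl group on C6. Its two ends differ in nothing but these alkyl groups.

Which bonds have to form? That depends on the sense of addition, and two senses can be drawn. Path 2 is written `CC[C:8](C)=[N+:3]=[N-:4].CC(C)[C:6]#[C:1]C>>CC[C@:8]1(C)[N:3]=[N:4][C:1](C)=[C:6]1C(C)C`. Here C8-C6 forms and N4-C1 forms, and the product `CC[C@:8]1(C)[N:3]=[N:4][C:1](C)=[C:6]1C(C)C` has the isopropyl-bearing carbon bonded to C8. Path 1 is written `CC[C:8](C)=[N+:3]=[N-:4].CC(C)[C:6]#[C:1]C>>CC[C@@:8]1(C)[N:3]=[N:4][C:6](C(C)C)=[C:1]1C`. Here C8-C1 forms and N4-C6 forms, and the product `CC[C@@:8]1(C)[N:3]=[N:4][C:6](C(C)C)=[C:1]1C` has the methyl-bearing carbon bonded to C8, with the isopropyl-bearing carbon bonded to N4. Each product holds a five-membered ring. On either path C8-N3 drops to a single bond, and the triple bond between C1 and C6 becomes the ring's carbon-carbon double bond.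

What might one expect from these drawings alone? The forecaster reasoned that two simple alkyl groups would polarise the triple bond only slightly. It judged that the size of the groups would settle the matter. The forecaster argued that on path 2 the branched isopropyl group would press against the ethyl and methyl groups on C8. It reasoned that the bare N4 end would accommodate that group easily on path 1. The forecaster expected that path 1 would have the lower barrier.

Unless something else is named, barriers are counted from the separated molecules and given in electronic energy, in the gas phase, at ωB97M-V/def2-TZVP//B3LYP-D3(BJ)/def2-SVP. On the two barriers: the blind forecast that path 1 would have the lower barrier does not hold: the barrier in electronic energy above the separated molecules at ωB97M-V/def2-TZVP//B3LYP-D3(BJ)/def2-SVP in the gas phase on path 1, 15.2 kcal/mol, and that on path 2, 14.4 kcal/mol, are about the same.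

How wide is that gap, stated on its own? The barrier in electronic energy above the separated molecules at ωB97M-V/def2-TZVP//B3LYP-D3(BJ)/def2-SVP in the gas phase of path 2 and that of path 1 lie 0.8 kcal/mol apart, which counts as about the same. What may a careful reader conclude about the fork? Path 2 and path 1 lie too close to name a winner.

What, then, can be asked of the transition states themselves? On both paths the reacting atoms form a ring of five atoms there. To say how far the new bonds have come, a convention is needed: by bond order is meant the Wiberg bond order in the IAO basis, by charge the IAO charge, at B3LYP-D3(BJ)/def2-SVP. For the first route drawn, C8-C6 has covered 27% of the way to its product bond order at the transition state of path 2, and N4-C1 has covered 22% of the way to its product bond order. For the other route, C8-C1 has covered 27% of the way to its product bond order at the transition state of path 1, and N4-C6 has covered 23% of the way to its product bond order. Where does that place the saddle points along the way? The transition state is early in both paths.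

Is there a difference in the charges of the dipole's two ends? The two paths are about the same in the charge on C8 and the charge on N4, all at the transition state. And on the alkyne carbons? The calculation has C6 with a charge of -0.12 e at the transition state of path 2 and C1 with a charge of -0.07 e. Its counterparts are C1 with a charge of -0.10 e at the transition state of path 1 and C6 with a charge of -0.08 e.

What about the two ring products, once relaxed? The reaction energy in electronic energy between the separate, relaxed molecules of the two sides at ωB97M-V/def2-TZVP//B3LYP-D3(BJ)/def2-SVP in the gas phase on path 1, -61.0 kcal/mol, is lower than that on path 2, -58.9 kcal/mol.

One check is left to ask for, with the method that supplied the geometries: the barrier in electronic energy above the separated molecules at B3LYP-D3(BJ)/def2-SVP in the gas phase on path 1, 12.1 kcal/mol, and that on path 2, 11.4 kcal/mol, are about the same.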